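`C[SiH:6](C)[CH2:7]/[CH:9]=[CH:1]/C(=O)C(F)(F)F>>C[SiH:6](C)[C@H:1](C(=O)C(F)(F)F)[CH:9]=[CH2:7]`

`CC(C)C/[CH:1]=[CH:9]/[CH2:7][SiH:6](C)C>>CC(C)C[C@H:1]([CH:9]=[CH2:7])[SiH:6](C)C`

Each of the two reactions drawn here, read from left to right, is a 1,3-silyl shift of an allylsilane.

Both reactions share the same core. A dimethylsilyl group, its silicon Si6 carrying one hydrogen and two methyl groups, sits on the methylene carbon C7; C7 is joined to C9, and C9 is double-bonded to C1. The silicon ends up at the other end of this three-carbon chain: Si6-C1 forms and Si6-C7 breaks. In the same step, C7-C9 rises to a double bond and C9-C1 drops to a single bond. The hydrogen and the two methyl groups stay on silicon throughout.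

The one group that differs sits on C1, an atom that gains a bond to silicon. In the trifluoroacetyl member it is a trifluoroacetyl group, a carbonyl carbon bearing a trifluoromethyl group. In the isobutyl member it is an isobutyl group, a methylene linked to a carbon with two methyl groups.

Each product has a vinyl group on C1, made up of C9 and the new methylene end C7. C1 there bears four different substituents: hydrogen, the dimethylsilyl group, the vinyl group and the member's own group.

Each structure is the one optimised at B3LYP-D3(BJ)/def2-SVP, whatever the level of its energy; the two barriers have the same kind of zero: the reactant at its lowest located minimum; a gap is called only where it is larger than 1.0 kcal/mol; the kind of energy and the medium stay the same throughout: electronic energy, in the gas phase.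

At B3LYP-D3(BJ)/def2-SVP the barrier is 39.3 kcal/mol for the trifluoroacetyl member and 51.3 kcal/mol for the isobutyl member; the trifluoroacetyl member's is the lower by 12.0 kcal/mol.

At ωB97M-V/def2-TZVP the calculation gives 39.3 kcal/mol for the trifluoroacetyl member and 48.9 kcal/mol for the isobutyl member, a gap of 9.6 kcal/mol with the trifluoroacetyl member as the lower.

The change from B3LYP-D3(BJ)/def2-SVP to ωB97M-V/def2-TZVP moves the trifluoroacetyl member's barrier by 0.0 kcal/mol and the isobutyl member's by -2.4 kcal/mol: the gap (the isobutyl member's barrier less the trifluoroacetyl member's) goes from +12.0 kcal/mol to +9.6 kcal/mol and so moves by 2.4 kcal/mol.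

Over 245 counted pairs, made of 186 reactions of this class, the sizes of the moves have these medians: 0.8 kcal/mol for a barrier, 0.5 kcal/mol for a gap; for eight of ten gaps the move is 1.5 kcal/mol or less; of the 158 pairs whose gap is called at B3LYP-D3(BJ)/def2-SVP, the order at ωB97M-V/def2-TZVP is the same in 135, the reverse in none and too close to call in 23; the count takes in this pair too.

If a further pair of this class is in question, the estimate of the gap at ωB97M-V/def2-TZVP is the gap at B3LYP-D3(BJ)/def2-SVP, to within 1.5 kcal/mol in eight cases of ten; against a gap's 0.5 kcal/mol, a barrier's own median move is 0.8 kcal/mol: more, but not twice as much; these numbers are on the change of level alone, not on how true either level is.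

Here the gap moves by 2.4 kcal/mol, which is beyond the allowance of 1.5 kcal/mol; the pair's order holds: the trifluoroacetyl member has the lower barrier at B3LYP-D3(BJ)/def2-SVP and at ωB97M-V/def2-TZVP.

How often such an estimate holds was counted on some computed cases of the class; for further cases it may hold less often.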